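Here is what the forecaster saw: `Cc1cc(-c2ccccc2Cl)c[n:8][c:3]1[N:9]=[N+:4]=[N-:5]>>Cc1cc(-c2ccccc2Cl)c[n:8]2[c:3]1[n:9][n:4][n:5]2`. The forecaster thought that N8 would use its lone pair to attack N5, the far end of the azide chain. The step drawn here, read from left to right, is an azide-tetrazole ring closure. Read the left side the way a chemist reads any drawing. The ring nitrogen N8 is bonded to C3, and C3 carries the azide chain, N9 then N4 then N5. The chain is drawn with a plus charge on N4 and a minus charge on N5. The carbon next to C3 on its other side bears a methyl group, and further round the ring sits a phenyl group with a chlorine beside its point of attachment. On the right side both charges are gone, and N8-N5 closes. The drawing shows no bond broken. The product has a five-membered ring of one carbon and four nitrogens sharing an edge with the six-membered ring.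

The forecaster reasoned that the methyl group would push the azide chain over toward N8, which should help the closure a little. It judged the chlorophenyl group weakly withdrawing and expected it to take a little from the attacking power of N8, which should add a small amount to the barrier. It expected that effect to stay small, since the group should be twisted and only loosely tied to the lone pair. The forecaster reasoned that a closure within one molecule should be easy on entropy and that the fused product should be a good place to end up. Against that, it expected the azide to start out stabilised and the ring to give up some of its own character as the new bond grew. From these points the forecaster inferred a figure for the barrier. For the geometry, the forecaster pictured the azide chain starting to bend yet still largely straight at the saddle point. It guessed a length for N8-N5 at that point from the usual reach of a bond between two nitrogens formed through lone pairs. The forecaster concluded that the transition state would be central.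

Now to the calculation, and to the path. The path runs in one stage. For the new ring, the optimised structure has N8-N5 at 1.99 Å at the transition state. The forecast of 2.10 Å for N8-N5 was 0.11 Å too long, which counts as a hit. The finished ring has N8-N5 at 1.35 Å at the product end of the path.

For the bonds at the saddle point, by bond order is meant the Wiberg bond order in the IAO basis, by charge the IAO charge, at B3LYP-D3(BJ)/def2-SVP. The new bond carries a bond order of 0.44 for N8-N5 at the transition state, and N8-N5 has covered 36% of the way to its product bond order. Along the old azide chain stand a bond order of 1.17 for C3-N9 and a bond order of 2.10 for N4-N5. Now the shape of the saddle point as a whole. The blind forecast that the transition state would be central does not hold: the transition state is early.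

The two atoms of the new bond also carry charge. The calculation has -0.31 e on N8 at the reactant end of the path, next -0.18 e on N8 at the transition state. For the partner atom there is -0.13 e on N5 at the reactant end of the path, next -0.07 e on N5 at the transition state.

Energy is the remaining question. The level is PBE0-D3(BJ)/def2-TZVP//B3LYP-D3(BJ)/def2-SVP in the gas phase, the energies are given in electronic energy and a barrier is counted from the minimum at the reactant end of the path, unless something else is named. The closure comes out with a reaction energy of -5.2 kcal/mol at PBE0-D3(BJ)/def2-TZVP//B3LYP-D3(BJ)/def2-SVP in the gas phase, in electronic energy, between the minima at the two ends of the path.

Surroundings come in next. At B3LYP-D3(BJ)/def2-SVP, in electronic energy, the SMD (solvation model based on density) continuum model of acetonitrile in place of the gas phase lowers the barrier, counted from the reactant at its lowest located minimum, by 1.7 kcal/mol. Then, at B3LYP-D3(BJ)/def2-SVP, in electronic energy, the SMD (solvation model based on density) continuum model of toluene in place of the gas phase lowers the barrier, counted from the reactant at its lowest located minimum, by 1.1 kcal/mol, while at B3LYP-D3(BJ)/def2-SVP, in electronic energy, a conductor-like polarizable continuum model of toluene in place of the gas phase moves the barrier, counted from the reactant at its lowest located minimum, by 0.5 kcal/mol: the two values count as about the same.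

Last comes the height of the barrier itself, level by level. On the geometries optimised at B3LYP-D3(BJ)/def2-SVP, the saddle point's and those of the minima on both sides, the barrier in electronic energy above the minimum at the reactant end of the path in the gas phase comes to 19.9 kcal/mol at B3LYP-D3(BJ)/def2-SVP, 17.9 kcal/mol at B3LYP/6-31G(d), 17.3 kcal/mol at B3LYP-D3(BJ)/6-31G(d), 21.2 kcal/mol at ωB97X-D/def2-TZVP and 19.4 kcal/mol at PBE0-D3(BJ)/def2-TZVP. The blind forecast of 18.0 kcal/mol for the barrier in electronic energy above the minimum at the reactant end of the path at PBE0-D3(BJ)/def2-TZVP//B3LYP-D3(BJ)/def2-SVP in the gas phase was 1.4 kcal/mol too low, which counts as a hit.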